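`[CH:4]#[CH:8].CCO[BH:2]OCC`

Take the bonds that have to be made and broken at C4, C8, B2 and H2, and read them off the drawing: `[CH:4]#[CH:8].CCO[BH:2]OCC>>CCO[B:2](OCC)[CH:4]=[CH2:8]`. The step drawn here, read from left to right, is a hydroboration of an alkyne by a free monomeric borane, boron and hydrogen adding to one side over four centres. What do you have on the left? One molecule is acetylene, `[CH:4]#[CH:8]`: two carbons, C4 and C8, joined by a triple bond, each carrying one hydrogen of its own. The other is diethoxyborane, `CCO[BH:2]OCC`, where B2 holds H2 and two ethoxy groups, each bound through its oxygen. And on the right? You have one molecule, `[CH2:8]=[CH:4][B:2](OCC)OCC`. Which bonds are new there? C4-B2 forms, and C8-H2 forms. Which one is gone? B2-H2 breaks. What becomes of C4-C8? Drawn triple on the left, it is drawn double on the right. B2 has three neighbours on each side, with C4 in the place of H2. C8 is now a methylene end. The geometries, the harmonic frequencies and the energies all come from one level, B3LYP-D3(BJ)/def2-SVP in the gas phase; both reaction energies are taken between the separate, relaxed molecules of the two sides, the reactant side's energy being taken off the product side's; throughout this class two molecules become one. A correction of +4.4 kcal/mol leads from this step's reaction energy of -53.4 kcal/mol in electronic energy to -49.0 kcal/mol with zero-point energy. Every vibration keeps some energy even at absolute zero, its zero-point energy; where two molecules join, part of their translation and rotation turns into new vibrations, which add to the product side's zero-point energy. Over 22,029 computed steps of every class in which two molecules become one (up to 28 non-hydrogen atoms), the corrections centre on a median of +4.5 kcal/mol, with four in five between +3.4 kcal/mol and +5.6 kcal/mol; without a class to go by, the estimate is the electronic reaction energy plus 4.5 kcal/mol, give or take 1.1 kcal/mol. That margin comes from the classes counted, most of them cycloadditions, and holds less often outside them. For the 104 steps counted in this class alone the correction has a median of +4.4 kcal/mol and spans +3.8 kcal/mol to +4.6 kcal/mol in four cases of five; the step told here stands inside that range. The finer rule puts the reaction energy with zero-point energy of a further step of the class at its electronic reaction energy plus 4.4 kcal/mol, margin 0.6 kcal/mol (how far that range reaches from its median); the two margins come from how far the corrections scatter; the error of the level itself is in neither. On this step, by the count of molecules alone, -53.4 kcal/mol plus 4.5 kcal/mol gives -48.9 kcal/mol, 0.1 kcal/mol from the computed -49.0 kcal/mol: inside the count's margin of 1.1 kcal/mol. With the class's median, -53.4 kcal/mol plus 4.4 kcal/mol, the estimate for this step, -49.0 kcal/mol, meets the computed value to the tenth; the nearer estimate is the class's.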